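Notes for later, one pair of reactions.

`O=C1CC[N+:3](=[CH2:4])[N-:5]1.COB(OC)[CH:8]=[CH2:9]>>COB(OC)[C@H:8]1[N:5]2C(=O)CC[N:3]2[CH2:4][CH2:9]1`

`O=C1CC[N+:3](=[CH2:4])[N-:5]1.CN(C)C(=O)[CH:8]=[CH2:9]>>CN(C)C(=O)[C@H:8]1[N:5]2C(=O)CC[N:3]2[CH2:4][CH2:9]1`

One class holds both reactions shown: taken from left to right as drawn, either one is a 1,3-dipolar cycloaddition of an azomethine imine to an alkene.

Same in both: the azomethine imine on the left-hand side, a five-membered ring with an exocyclic methylene and a ring carbonyl. In it, the methylene carbon C4 is double-bonded to N3, which carries the formal positive charge; N5, bonded to N3 and to the carbonyl carbon, carries the formal negative charge. Its partner on the left is an alkene with one substituent, the terminal carbon C9 double-bonded to C8. The right-hand side is a single neutral bicycle: two five-membered rings sharing a nitrogen-nitrogen bond. Two bonds form, C4-C9 and N5-C8, closing a ring through N3, C4, C9, C8 and N5. C4-N3 drops to a single bond, and C9-C8 drops to a single bond. Both formal charges are gone.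

The one changed group is the substituent on C8: in the dimethoxyboryl member a dimethoxyboryl group, attached through boron; in the dimethylcarbamoyl member a dimethylcarbamoyl group, attached through its carbonyl carbon. On the left-hand side it sits on the alkene carbon C8; on the right-hand side it sits on the same atom, now a ring carbon bonded to N5 and C9. Its place on each side is directly on an atom whose bonds change.

The same structures, those optimised at B3LYP-D3(BJ)/def2-SVP, are used at both levels; reaction energies are ranked with their signs, the more negative being the lower, and not ranked at 1.0 kcal/mol or less apart; gas phase and electronic energy are common to the four reaction energies; a reaction energy is, for both members, the difference between the separate, relaxed molecules of the two sides, left-hand side subtracted from right-hand side.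

The dimethoxyboryl member's reaction energy at B3LYP-D3(BJ)/def2-SVP amounts to -44.8 kcal/mol, the dimethylcarbamoyl member's to -46.0 kcal/mol, so that the dimethylcarbamoyl member lies 1.2 kcal/mol lower.

Taken at B3LYP-D3(BJ)/def2-TZVP, the reaction energy is -35.0 kcal/mol in the dimethoxyboryl member's case and -36.2 kcal/mol in the dimethylcarbamoyl member's, so that the dimethylcarbamoyl member lies 1.2 kcal/mol lower.

The dimethylcarbamoyl member's reaction energy less the dimethoxyboryl member's equals the energy of an exchange on paper, in which the dimethylcarbamoyl member's reaction runs forwards and the dimethoxyboryl member's backwards.

From B3LYP-D3(BJ)/def2-SVP to B3LYP-D3(BJ)/def2-TZVP, +9.8 kcal/mol is the shift of the dimethoxyboryl member's reaction energy and +9.8 kcal/mol that of the dimethylcarbamoyl member's; the difference is -1.2 kcal/mol both times: unchanged to the tenth.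

From 303 reactions of this class 288 pairs were formed and counted: a reaction energy shifts by 8.8 kcal/mol in the median, a difference by 0.5 kcal/mol (sizes only); eight in ten differences change by 1.1 kcal/mol at most; of 200 pairs with a lower member at B3LYP-D3(BJ)/def2-SVP, that member is still the lower at B3LYP-D3(BJ)/def2-TZVP in 179, the other one in none, and the call is too close in 21; this pair was itself counted for the class.

Given a further pair from this class, carry the difference at B3LYP-D3(BJ)/def2-SVP over unchanged; eight times out of ten the difference at B3LYP-D3(BJ)/def2-TZVP lies within 1.1 kcal/mol of that; the lower member stays the lower in 179 of 200 pairs that can be ranked; single reaction energies are shifted at least twice as much, 8.8 kcal/mol against 0.5 kcal/mol in the median; whether either level is right in itself, these counts do not say.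

In this pair the difference is the same to the tenth at both settings, within the rule's 1.1 kcal/mol; the dimethylcarbamoyl member stays the lower member, at B3LYP-D3(BJ)/def2-SVP and at B3LYP-D3(BJ)/def2-TZVP.

How often such an estimate holds was counted on some computed cases of the class; for further cases it may hold less often.

With the geometries unchanged, a better level, ωB97M-V/def2-TZVP, gives reaction energies of -45.8 kcal/mol for the dimethoxyboryl member and -47.8 kcal/mol for the dimethylcarbamoyl member.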